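`CS[c:2]1o[cH:1][cH:4][cH:8]1.N#C/[CH:7]=[CH:6]/C#N`

Two new bonds have to be made, C2-C7 and C1-C6, and no bond of either partner is broken outright. The furan `CS[c:2]1o[cH:1][cH:4][cH:8]1` carries a methylthio group on C2, next to the ring oxygen, and a hydrogen on C1 on the other side of that oxygen. The alkene `N#C/[CH:7]=[CH:6]/C#N` carries one cyano group on C7 and one on C6. In the same step C2-C8 drops to a single bond, C4-C1 drops to a single bond, C7-C6 drops to a single bond, and C8-C4 rises to a double bond. The reacting atoms C2, C8, C4, C1, C6 and C7 form a ring of six atoms at the saddle point, and the product `CS[C@:2]12O[C@H:1]([CH:4]=[CH:8]1)[C@@H:6](C#N)[C@@H:7]2C#N` keeps the oxygen as a bridge between C2 and C1. How high does this saddle point lie, and how does the answer depend on the method that evaluates the energy of one and the same set of geometries? A barrier is a number only once its convention is fixed: what follows is electronic energy at ωB97M-V/def2-TZVP on geometries from B3LYP-D3(BJ)/def2-SVP in the gas phase wherever nothing else is named, with each barrier counted from the separated molecules. Under this convention the cycloaddition has a 14.2 kcal/mol barrier in electronic energy above the separated molecules at ωB97M-V/def2-TZVP//B3LYP-D3(BJ)/def2-SVP in the gas phase. With the structures left untouched and only the energy evaluation exchanged, on the geometries optimised at B3LYP-D3(BJ)/def2-SVP, the saddle point's and those of the minima on both sides, the barrier in electronic energy above the separated molecules in the gas phase comes to 11.8 kcal/mol at B3LYP-D3(BJ)/def2-SVP, 21.2 kcal/mol at B3LYP/6-31G(d), 10.7 kcal/mol at B3LYP-D3(BJ)/6-31G(d) and 14.2 kcal/mol at ωB97M-V/def2-TZVP. Each alternative is then set against the method that produced the geometries. For the variant that omits the correction term, going from B3LYP-D3(BJ)/def2-SVP to B3LYP/6-31G(d)//B3LYP-D3(BJ)/def2-SVP, in electronic energy in the gas phase, raises the barrier, counted from the separated molecules, by 9.4 kcal/mol. For the variant that keeps the correction term and changes the basis, going from B3LYP-D3(BJ)/def2-SVP to B3LYP-D3(BJ)/6-31G(d)//B3LYP-D3(BJ)/def2-SVP, in electronic energy in the gas phase, lowers the barrier, counted from the separated molecules, by 1.1 kcal/mol.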